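How do I read the step `C[Si](C)(C)C[C:1]1=[CH:2][C@:8]2(C)[N:4]=[N:10][C@H:7]1[N:5]=[N:11]2>>C[Si](C)(C)C[c:1]1[cH:7][n:10][n:4][c:8](C)[cH:2]1.[N:5]#[N:11]`, and what does its barrier tell me about a further step?

Start with the bonds: C8-N11 and N5-C7 have to break, and no bond forms between atoms that are unbonded in the reactant. The step drawn here, read from left to right, is a retro-Diels-Alder loss of dinitrogen from the bicyclic adduct of an azine and an alkyne. The reactant has two bridgehead carbons, C7 and C8, joined by three bridges of two atoms each: C1 and C2 with their double bond, N4 and N10 with theirs, and N5 and N11 with theirs. C8 carries a methyl group and is bonded to C2, N4 and N11. C7 carries a hydrogen and is bonded to C1, N10 and N5. C2 carries a hydrogen, and C1 carries the trimethylsilylmethyl group. With C8-N11 and N5-C7 broken, N5-N11 rises to a triple bond in free dinitrogen. The other product holds a newly aromatic six-membered ring of C1, C2, C8, N4, N10 and C7, with its two nitrogens adjacent and all six of its bonds drawn alike. C8-N4, C8-C2, C7-N10 and C7-C1, single in the reactant, gain double-bond character there, and C7 and C8 now have three neighbours each.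

In this class one molecule passes through the saddle point; level, geometries and harmonic frequencies: B3LYP-D3(BJ)/def2-SVP; an ideal gas, 298.15 K, 1 atm; barriers count from the reactant at its lowest located minimum. The Gibbs free energy of activation is the electronic barrier plus the changes in zero-point energy and thermal enthalpy, plus the entropy term, which is minus the temperature times the change in entropy. For this step the calculation gives 1.2 kcal/mol in electronic energy and 0.2 kcal/mol in free energy: its correction is -1.0 kcal/mol. One molecule keeps its translation and nearly all its rotation: the entropy term alone comes to -0.2 kcal/mol. Among 53 steps of this class the correction runs from -1.0 kcal/mol to -0.7 kcal/mol in four cases of five, with -0.8 kcal/mol as its median; the step told here lies at the lower end of that range. With only the electronic barrier of a further step in hand: take off 0.8 kcal/mol, keep 0.2 kcal/mol as margin; at least four of five counted steps lay inside. What the median correction gives here, 0.4 kcal/mol, misses the computed 0.2 kcal/mol by 0.2 kcal/mol: inside the margin.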